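A: What has to happen to the bonds in `FC(F)(F)c1cc(cc(c1)C(F)(F)F)NC(c1n[nH]nc1[O-:4])=O.[CH3:9][Cl:7]>>FC(c1cc(C(F)(F)F)cc(c1)NC(c1c([O:4][CH3:9])n[nH]n1)=O)(F)F.[Cl-:7]`, and how high does the barrier lie?

B: Read the labels. O4-C9 forms and C9-Cl7 breaks, in the same step. On the right, C9 is bonded to O4, and Cl7 is a chloride ion. The change drawn is a substitution of halide by an aryloxide.

Now look at what surrounds the reacting atoms. Call the ring compound the substrate. O4 bears the formal negative charge and stands on a ring carbon. The ring has five atoms, three of them nitrogens, and the middle nitrogen bears a hydrogen. The neighbouring ring carbon carries an amide group, and the amide nitrogen bears a phenyl ring with two trifluoromethyl groups. C9 is a methyl carbon, bonded to three hydrogens and to Cl7.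

So what do the two bonds look like at the top of the barrier? Take the bond that breaks: the chloromethane has C9-Cl7 at 1.81 Å at the reactant end. The two reacting bonds then show an O4-C9 distance of 1.89 Å and C9-Cl7 at 2.36 Å at the saddle point. For comparison, the new bond has O4-C9 of length 1.47 Å at the path's product end.

How far has each bond changed? A word on the measures: GFN2-xTB gave both the charges and the Wiberg bond orders. The calculation finds an O4-C9 bond order of 0.46 in the transition state and a C9-Cl7 bond order of 0.41.

Which partner gives electrons? The substrate has given up charge at the saddle point, and the chloromethane has taken up charge at the saddle point.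

That leaves the height. For this question, the zero is the complex of the two partners, with gas-phase electronic energy, unless noted. Energies and structures rest on a neural network potential, OrbMol v2. The step comes out with a barrier of 20.4 kcal/mol. One initial conformer underlies the barrier. The potential approximates ωB97M-V with def2-TZVPD.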